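`Fc1cc(F)cc([C@H:5]2[CH2:8][CH:2]=[N:1]2)c1`

C5 carries a phenyl ring with two fluorine atoms on it, along with one hydrogen, and it is bonded to N1 and to the methylene carbon C8. C2 carries one hydrogen and stands between C8 and N1, with a double bond to N1. These four atoms make up a four-membered ring, and the only substituent on that ring is the fluorinated phenyl group.

The step as drawn is `Fc1cc(F)cc([C@H:5]2[CH2:8][CH:2]=[N:1]2)c1>>Fc1cc(F)cc(/[CH:5]=[N:1]\[CH:2]=[CH2:8])c1`.

As drawn, from left to right, this step is a four-electron ring opening of a 1-azetine.

C8-C5 breaks. C2-N1 drops to a single bond, while C8-C2 and N1-C5 each rise to a double bond. The ring is gone in the product, an open chain with the phenyl group still on C5 and a methylene end at C8.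

How high is the saddle point between these two structures? And does its height stay the same when the kind of energy or the starting point of the count changes? A convention comes before any answer: unless something else is named, an energy here is an electronic energy at ωB97M-V/def2-TZVP on geometries from B3LYP-D3(BJ)/def2-SVP in the gas phase, and a barrier is counted from the reactant at its lowest located minimum.

On that footing, the calculation places the saddle point at a barrier of 39.2 kcal/mol in electronic energy above the reactant at its lowest located minimum at ωB97M-V/def2-TZVP//B3LYP-D3(BJ)/def2-SVP in the gas phase.

What happens once the molecule is allowed to vibrate? Zero-point energy is the vibrational energy that a molecule keeps in its lowest vibrational state. With this term included, the step has a barrier of 37.3 kcal/mol in electronic energy with zero-point energy above the reactant at its lowest located minimum at ωB97M-V/def2-TZVP//B3LYP-D3(BJ)/def2-SVP in the gas phase. For the correction on its own, going from electronic energy to electronic energy with zero-point energy at B3LYP-D3(BJ)/def2-SVP in the gas phase lowers the barrier, counted from the reactant at its lowest located minimum, by 1.8 kcal/mol.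

Where does enthalpy place the saddle point? The answer is a barrier of 37.3 kcal/mol in enthalpy above the reactant at its lowest located minimum at ωB97M-V/def2-TZVP//B3LYP-D3(BJ)/def2-SVP in the gas phase.

Free energy is the next kind to ask about, and the step has a barrier of 37.6 kcal/mol in free energy (harmonic, 1 atm) above the reactant at its lowest located minimum at ωB97M-V/def2-TZVP//B3LYP-D3(BJ)/def2-SVP in the gas phase.

Does the treatment of the low modes change that figure? The calculation arrives at a barrier of 37.5 kcal/mol in free energy (low modes after Grimme, 1 atm) above the reactant at its lowest located minimum at ωB97M-V/def2-TZVP//B3LYP-D3(BJ)/def2-SVP in the gas phase.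

What remains on this line is the standard state. The harmonic treatment then comes to a barrier of 37.6 kcal/mol in free energy (harmonic, 1 M) above the reactant at its lowest located minimum at ωB97M-V/def2-TZVP//B3LYP-D3(BJ)/def2-SVP in the gas phase. The treatment of the low modes comes to a barrier of 37.5 kcal/mol in free energy (low modes after Grimme, 1 M) above the reactant at its lowest located minimum at ωB97M-V/def2-TZVP//B3LYP-D3(BJ)/def2-SVP in the gas phase.

From where is the barrier counted? Only one molecule enters this step. The minimum at the reactant end of the path is a starting point of its own, and from there the step shows a barrier of 39.2 kcal/mol in electronic energy above the minimum at the reactant end of the path at ωB97M-V/def2-TZVP//B3LYP-D3(BJ)/def2-SVP in the gas phase.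

Where does the step lead?

The step has a reaction energy in electronic energy between the minima at the two ends of the path at B3LYP-D3(BJ)/def2-SVP in the gas phase that comes to -8.0 kcal/mol.

The step has a reaction energy in electronic energy between the minima at the two ends of the path at ωB97M-V/def2-TZVP//B3LYP-D3(BJ)/def2-SVP in the gas phase that comes to -2.0 kcal/mol.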